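Note to self, read the drawing before anything else: `C/[N:5]=[N+:9](\C)[N-:3]C(=O)C(F)(F)F.COC[CH:7]=[CH2:6]>>COC[C@@H:7]1[N:3](C(=O)C(F)(F)F)[N:9](C)[N:5](C)[CH2:6]1`. Start with the chain of three nitrogens. N3 sits at one end, with the formal minus charge, and carries the trifluoroacetyl group: the carbonyl carbon is attached directly to N3, and the three fluorines sit on the next carbon along. N9 is the middle nitrogen, with the formal plus charge and a methyl group. N5 is the other end of the chain, with a methyl group of its own, and is joined to N9 by the drawn double bond. The other partner is an alkene with two different ends. C6 is an unsubstituted methylene end. C7 is the inner alkene carbon and carries the methoxymethyl group.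

What does the product ask for? Three chain atoms and two alkene carbons make up its ring, which has five members: going round from C7 one meets N3, N9, N5 and C6, and C6 is bonded back to C7. The drawing pairs the ends. N5, the end with the methyl group, bonds to the methylene end C6. N3, the end with the acyl group, bonds to C7, the carbon with the side chain. So N5-C6 forms and N3-C7 forms. N5-N9 drops to a single bond, and C6-C7 drops to a single bond. The drawn product carries no formal charges: the plus on N9 and the minus on N3 are gone, and each of the three nitrogens now has three single bonds. Nothing changes as drawn at the carbonyl group, the fluorines or the ether oxygen.

How high is the pass to that ring? Energies are electronic, at B3LYP-D3(BJ)/def2-SVP; the barrier is counted from the complex of the two partners; each number in a solvent rests on single points at the gas-phase geometries and is set against the gas phase; 0.5 kcal/mol or less counts as about the same. The exo transition state of this step has a barrier of 11.7 kcal/mol in the gas phase in the calculation. For acetonitrile, the conductor-like model raises the barrier by 3.1 kcal/mol; SMD raises it by 3.2 kcal/mol. For toluene, the conductor-like model raises the barrier by 1.8 kcal/mol; SMD raises it by 1.1 kcal/mol. In the conductor-like model the barrier comes out 1.3 kcal/mol higher in acetonitrile than in toluene. By charge is meant the IAO charge. The labelled atoms are N3, N5 and N9 of the nitrogen chain and C6 and C7 of the alkene, and at them N5-C6 and N3-C7 form and N5-N9 and C6-C7 each drop to a single bond. The labelled atoms bear 0.30 e less charge, whatever its sign, at the transition state than at the reactant end of the path. Take 100 steps computed alike whose labelled atoms bear over 0.10 e less charge, signs aside, at the transition state: acetonitrile in the conductor-like model lowers the barrier in 31 of them, leaves it about the same in 35 and raises it in 34; this step is among the 34 with the higher barrier; in SMD acetonitrile raises this step's barrier.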